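`COC(=O)C[N+:9](=[CH2:1])[O-:8].O=[N+]([O-])/[CH:5]=[CH:7]/C(F)(F)F`

Start with what sits on the reacting atoms. In the alkene partner, `O=[N+]([O-])/[CH:5]=[CH:7]/C(F)(F)F`, C5 carries a nitro group and C7 carries a trifluoromethyl group. This partner is the same in all four members. The other partner is a nitrone: a methylene end C1 is double-bonded to a positively charged N9, and N9 also bears the negatively charged O8. Here is the whole change for one member: `COC(=O)C[N+:9](=[CH2:1])[O-:8].O=[N+]([O-])/[CH:5]=[CH:7]/C(F)(F)F>>COC(=O)C[N:9]1[CH2:1][C@@H:5]([N+](=O)[O-])[C@H:7](C(F)(F)F)[O:8]1`. C1-C5 forms and O8-C7 forms in the same step. C5-C7 drops to a single bond, and so does C1-N9. The product is a ring of five atoms holding N9, C1, C5, C7 and O8.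

What changes from member to member is the group on N9. Here are the four nitrones in turn: `[CH2:1]=[N+:9]([O-:8])CC(=O)OC` with (methoxycarbonyl)methyl, `[CH2:1]=[N+:9]([O-:8])C1CC1` with cyclopropyl, `[CH2:1]=[N+:9]([O-:8])CC` with ethyl and `C=CC[N+:9](=[CH2:1])[O-:8]` with allyl. Each group sits on the middle atom of the dipole, one bond from C1 and one bond from O8. Drawn side by side, they fall into two pairs. Ethyl and cyclopropyl are plain saturated groups, and cyclopropyl is joined through a ring carbon. Allyl and (methoxycarbonyl)methyl each have a double bond one carbon away from N9: a carbon-carbon double bond in allyl and the ester carbonyl in the other.

From the structures one would expect the group on N9 to matter through how much electron density it pushes into the nitrone. The forecaster reasoned that this alkene would need a good donor as its partner. The forecaster expected that the small ethyl group would give the lowest barrier. It thought cyclopropyl should stand just above ethyl because a branched group held close to nitrogen would cost something in the transition state. It argued that allyl should come next because its vinyl part would draw a little density away. The forecaster judged that the ester carbonyl would weaken the donor most and should give the highest barrier.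

The setting, unless another is named: electronic energy, ωB97M-V/def2-TZVP//B3LYP-D3(BJ)/def2-SVP, the gas phase, with a barrier measured from the separated molecules. The blind forecast that the barriers would rise in the order the ethyl member, the cyclopropyl member, the allyl member and the (methoxycarbonyl)methyl member does not hold: in rising order of the barrier in electronic energy above the separated molecules at ωB97M-V/def2-TZVP//B3LYP-D3(BJ)/def2-SVP in the gas phase: the (methoxycarbonyl)methyl member, -1.1 kcal/mol, and the allyl member, -1.1 kcal/mol, about the same; the ethyl member, 0.2 kcal/mol; the cyclopropyl member, 1.8 kcal/mol. Those four values span a range of 2.9 kcal/mol between the lowest and the highest value of the barrier in electronic energy above the separated molecules at ωB97M-V/def2-TZVP//B3LYP-D3(BJ)/def2-SVP in the gas phase in the series.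

Now the energy of the whole step. Closing the ring from the first nitrone gives a reaction energy for the (methoxycarbonyl)methyl member of -39.6 kcal/mol in electronic energy between the separate, relaxed molecules of the two sides at ωB97M-V/def2-TZVP//B3LYP-D3(BJ)/def2-SVP in the gas phase. With the cyclopropyl nitrone the calculation arrives at a reaction energy for the cyclopropyl member of -38.7 kcal/mol in electronic energy between the separate, relaxed molecules of the two sides at ωB97M-V/def2-TZVP//B3LYP-D3(BJ)/def2-SVP in the gas phase. The ethyl nitrone comes in at a reaction energy for the ethyl member of -39.0 kcal/mol in electronic energy between the separate, relaxed molecules of the two sides at ωB97M-V/def2-TZVP//B3LYP-D3(BJ)/def2-SVP in the gas phase. For the allyl nitrone the figure is a reaction energy for the allyl member of -40.5 kcal/mol in electronic energy between the separate, relaxed molecules of the two sides at ωB97M-V/def2-TZVP//B3LYP-D3(BJ)/def2-SVP in the gas phase.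

Next come the transition states themselves. By bond order is meant the Wiberg bond order in the IAO basis, at B3LYP-D3(BJ)/def2-SVP. How far have the two new bonds come in each member? On average the two forming bonds stand at 38% of their change in bond order at the transition state of the (methoxycarbonyl)methyl member, and the transition state of the (methoxycarbonyl)methyl member is early. On average the two forming bonds stand at 39% of their change in bond order at the transition state of the ethyl member, and the transition state of the ethyl member is early. On average the two forming bonds stand at 39% of their change in bond order at the transition state of the allyl member, and the transition state of the allyl member is early. On average the two forming bonds stand at 42% of their change in bond order at the transition state of the cyclopropyl member, and the transition state of the cyclopropyl member is central. Bond by bond in the cyclopropyl case, C1-C5 has made 40% of its change in bond order at the transition state of the cyclopropyl member, and O8-C7 has made 44% of its change in bond order. O8-C7 and C1-C5 are about equally far along at the transition state of the cyclopropyl member.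

The new carbon-oxygen bond can also be read as a plain distance. The optimised structures give an O8-C7 distance of 1.90 Å at the transition state of the (methoxycarbonyl)methyl member and an O8-C7 distance of 1.95 Å at the transition state of the cyclopropyl member. The other two nitrones have an O8-C7 distance of 1.94 Å at the transition state of the ethyl member and an O8-C7 distance of 1.93 Å at the transition state of the allyl member.

How evenly do the two new bonds share the work? The first pair of nitrones shows a synchronicity of 0.86 at the transition state of the (methoxycarbonyl)methyl member and a synchronicity of 0.95 at the transition state of the cyclopropyl member. The remaining pair shows a synchronicity of 0.91 at the transition state of the ethyl member and a synchronicity of 0.88 at the transition state of the allyl member.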